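`C[Si](C)(C)Cc1ccc(-[c:4]2[n:5][s:3][c:8](=O)[o:7]2)o1`

The bonds to be broken are C4-O7 and S3-C8, and the bonds whose order changes are C4-N5 and C8-O7, all labelled in the reaction as drawn: `C[Si](C)(C)Cc1ccc(-[c:4]2[n:5][s:3][c:8](=O)[o:7]2)o1>>C[Si](C)(C)Cc1ccc([C:4]#[N+:5][S-:3])o1.O=[C:8]=[O:7]`. As drawn, from left to right, this step is a loss of carbon dioxide from a 1,3,4-oxathiazol-2-one to a nitrile sulfide.

The reactant holds two five-membered rings joined through a single bond. One is a furan; the other is the heterocycle that reacts, whose ring runs from C4 through N5, S3, C8 and O7 and back to C4. C8 carries the carbonyl oxygen outside the ring, an atom without a label, and is bonded within the ring to S3 and O7. C4 is bonded within the ring to N5 and O7, and its third neighbour is a furan carbon next to the furan oxygen. The other carbon next to that oxygen bears a methylene group, and the methylene group bears a trimethylsilyl group. As drawn, the furan and this side chain keep all their bonds. S3 is bonded only to N5 and C8, and none of the five ring atoms bears a hydrogen. Every pair of atoms bonded in the products is already bonded in the reactant.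

C4-O7 breaks and S3-C8 breaks, and the heterocycle opens at these two places into two molecules. One is carbon dioxide, built from C8, O7 and the carbonyl oxygen, in which C8-O7 rises to a double bond. In the other, C4-N5 is a triple bond, N5 bears a formal positive charge, and S3, now a terminal atom, bears a formal negative charge.

Gas phase, electronic energies, barriers from the reactant at its lowest located minimum; the geometries come from B3LYP-D3(BJ)/def2-SVP. At B3LYP/def2-SVP this step's barrier is 33.2 kcal/mol, at B3LYP-D3(BJ)/def2-SVP 32.5 kcal/mol: a move by -0.7 kcal/mol. Over 97 steps of the class, computed alike, that change has a median of -0.2 kcal/mol; its middle eight tenths run from -0.4 kcal/mol to -0.1 kcal/mol: this step lies under the lower end of that span. The class's median move, -0.2 kcal/mol, is small: what counts on a next step of this class computed alike is the allowance: the barrier at B3LYP/def2-SVP with the median added came within 0.2 kcal/mol of the barrier at B3LYP-D3(BJ)/def2-SVP in eight of ten or more of these steps. For this step the sum is 33.0 kcal/mol and the barrier at B3LYP-D3(BJ)/def2-SVP 32.5 kcal/mol: 0.5 kcal/mol apart, outside the allowance.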